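How high is the barrier when the phthalimide oxyl takes a hydrogen from this substrate, and how long are the two bonds to that hydrogen at the transition state?

Begin with the drawn structures: `C[CH:2](n1c2c(cc(cc2)[N+](=O)[O-])c(n1C)=O)C.[N:3]1([O:5])C(c2ccccc2C1=O)=O>>O=[N+]([O-])c1ccc2c(c(n(n2[C:2](C)C)C)=O)c1.[OH:5][N:3]1C(=O)c2c(C1=O)cccc2`. On the left stands the substrate. Its C2 carries two methyl groups and H2, and C2 is bonded to a ring nitrogen. The other ring nitrogen carries a methyl group, and the benzene ring carries a nitro group. Beside the substrate stands the phthalimide oxyl, with O5 on N3. On the right, C2 has lost H2 and the former H2 sits on O5. So H2-O5 forms and C2-H2 breaks. Read left to right, the step is a hydrogen atom transfer to the phthalimide N-oxyl radical.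

Let us take this patiently and look at the forecast before any number. The forecaster was given the structures, the changing bonds, the method and the questions, but no number. The forecaster reasoned that the oxygen-hydrogen bond formed here was only moderately strong. The forecaster thought the carbon-hydrogen bond was weakened by tertiary substitution and by the adjacent nitrogen. It reasoned that the lone pair of that nitrogen could stabilise the radical. The forecaster argued that the nitro group would pull density from that lone pair. The forecaster expected a decent polar match between the carbon and the electrophilic oxygen. It reasoned that the nitro group would weaken this help. The forecaster reasoned that loss of zero-point energy in the stretching mode would lower the barrier. For the lengths, the forecaster reasoned that the smaller oxygen atom would give the shorter bond at the saddle point.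

Now to the calculation. The zero is the partners' complex, with gas-phase free energy (Grimme's treatment of low modes, at 298 K and 1 atm). A neural network potential named OrbMol v2 gave the geometries and energies. The potential imitates ωB97M-V with def2-TZVPD. Each electronic energy includes a correction from a small network trained on similar steps at the potential's target DFT level.

Take the height of the step. The computation gives a 23.3 kcal/mol barrier. The blind forecast of 15.0 kcal/mol for the barrier came out 8.3 kcal/mol too low. The step as drawn also carries a reaction energy that comes to 14.0 kcal/mol from the first minimum to the last, with the products together as one complex. Just one starting arrangement and conformer of the partners was followed.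

Next come the bonds around the moving hydrogen. Beside O5 stands N3-O5, with N3-O5 measuring 1.25 Å at the start of the path, an N3-O5 distance of 1.33 Å in the transition structure and an N3-O5 distance of 1.36 Å at the path's end. The carbon side comes out with C2-H2 at 1.09 Å at the path's reactant end, next to a C2-H2 distance of 1.29 Å at the saddle. The forecast of 1.29 Å for C2-H2 turned out right to the printed digit. On the oxygen side the computed values are an H2-O5 distance of 0.98 Å at the end of the path and an H2-O5 distance of 1.25 Å at the transition state. The guess of 1.21 Å for H2-O5 came out 0.04 Å too short. The correction enters the electronic energy only, and the thermal terms are the potential's own.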